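`C[C:4]#[N+:3][C-:5](C1OCCO1)[CH:2]=[CH2:9]`

The bond to be made is C4-C9, and the bonds C4-N3, C2-C9 and C5-C2 have to change their order, in `C[C:4]#[N+:3][C-:5](C1OCCO1)[CH:2]=[CH2:9]>>C[C:4]1=[N:3][C:5](C2OCCO2)=[CH:2][CH2:9]1`. As drawn, from left to right, this step is a 1,5-electrocyclisation of a C-vinyl nitrile ylide.

The reactant is an open chain of five reacting atoms, running C4, N3, C5, C2, C9. C4 carries a methyl group and no hydrogen, and a triple bond joins it to N3. N3 bears the formal positive charge and C5 the formal negative charge. C5 also has no hydrogen: its neighbours are N3, C2 and a dioxolane ring, attached through the ring carbon that lies between the two oxygens. That ring has five members and none of them is a reacting atom. C2 bears one hydrogen and is joined to C9 by a double bond. C9 is a methylene end with two hydrogens. The reacting ends of the chain are thus C4 and C9, and the substituents on the chain are the methyl group at one end and the dioxolane ring on the central carbon, C5.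

When C4-C9 forms, the chain closes to a new five-membered ring of C4, N3, C5, C2 and C9, and both formal charges are gone. The triple bond C4-N3 becomes a double bond, C5-C2 rises to a double bond, and C2-C9 drops to a single bond, which leaves C9 as a ring methylene between C2 and C4.

On geometries from B3LYP-D3(BJ)/def2-SVP throughout: electronic energies in the gas phase, with barriers from the reactant at its lowest located minimum. The barrier of this step: 13.8 kcal/mol at M06-2X/def2-TZVP; 10.6 kcal/mol at ωB97M-V/def2-TZVP; the move, -3.2 kcal/mol. Among the 66 steps of its class computed alike the median move is -2.8 kcal/mol; between -3.2 kcal/mol and -2.6 kcal/mol lie eight of ten: this step lies at the lower edge of that span. Add the class's median to a barrier at M06-2X/def2-TZVP: in eight of ten or more of these steps the sum lay within 0.4 kcal/mol of the barrier at ωB97M-V/def2-TZVP; on a next step of the class allow for as much. For this step too the sum came within the allowance: 11.0 kcal/mol, 0.4 kcal/mol from its barrier at ωB97M-V/def2-TZVP; taken as it is, the barrier at M06-2X/def2-TZVP misses that at ωB97M-V/def2-TZVP by 3.2 kcal/mol; this step is one of the 66 steps counted.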